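What sits at the reacting atoms in `Fc1ccccc1-c1cccc[n:9]1.[CH2:6]1[O:1][O:4]1>>Fc1ccccc1-c1cccc[n+:9]1[O-:1].[CH2:6]=[O:4]`? On the left, N9 is the ring nitrogen of a pyridine. It has two carbon neighbours in its ring: one bears a hydrogen, and the other carries a phenyl ring by a single bond. That phenyl ring has a fluorine on the carbon next to the junction between the two rings. N9 bears no charge and no hydrogen. The partner is a three-membered ring of one carbon and two oxygens. O1 and O4 are bonded to each other, each is bonded to C6, and C6 bears two hydrogens.

The step drawn here, read from left to right, is an oxidation of a pyridine at nitrogen to its N-oxide by a dioxirane.

Which oxygen ends up on the nitrogen? The labels answer this: it is O1, and N9-O1 forms as the one new bond between the two molecules.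

What does O1 give up? O1-O4 breaks and O1-C6 breaks, and the three-membered ring is gone.

What becomes of the remaining two ring atoms? O4 and C6 stay bonded to each other, and O4-C6 rises to a double bond. These two atoms make up formaldehyde, a separate molecule with no formal charge on either atom.

What do N9 and O1 bear in the other product? N9 now carries a formal positive charge. O1, bonded to N9 alone, carries a formal negative charge.

Measured from the separated molecules, the two barriers share one level, B3LYP-D3(BJ)/def2-SVP, which also gave geometries and harmonic frequencies; each gas counts as ideal, 1 atm, 298.15 K; in this class two molecules meet at the saddle point.

Three terms lead from the electronic barrier to the free energy of activation: zero-point energy, thermal enthalpy, and minus the temperature times the entropy, each as a change.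

This step's barrier goes from 9.2 kcal/mol in electronic energy to 20.6 kcal/mol in free energy: by +11.4 kcal/mol.

Taken alone the entropy term amounts to +11.5 kcal/mol; joining two freely moving molecules into one unit at the saddle point trades translation and rotation for vibration.

Counted over 33 of the class's steps, the correction has a median of +11.9 kcal/mol; the middle four fifths reach from +9.9 kcal/mol to +12.5 kcal/mol; the step told here lies inside that range.

With only the electronic barrier of a further step in hand: add 11.9 kcal/mol, keep 2.0 kcal/mol as margin; at least four of five counted steps lay inside.

This step's own sum, 21.1 kcal/mol, misses the computed 20.6 kcal/mol by 0.5 kcal/mol: inside the margin.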